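Study note, one step to keep: `C1(=C(O)C(N(C[C:8]#[CH:7])[C@@H]1CC)=O)c1ccc(cc1)C(F)(F)F.[N-:1]=[N+:4]=[N:6]C1CCCCC1>>C1(CCCCC1)[n:6]1[n:4][n:1][c:8](CN2C(=O)C(=C(c3ccc(cc3)C(F)(F)F)[C@H]2CC)O)[cH:7]1`

The forecaster thought at first sight that the step should be thermal and uncatalysed, with the new bonds forming in one asynchronous step.

In kind, the step is a cycloaddition of an azide to a terminal alkyne that gives the 1,4-triazole.

In the substrate C7 is the terminal alkyne carbon, with its hydrogen, and C8 is the internal one, joined to the methylene on the ring nitrogen. In the cyclohexyl azide N6 carries the cyclohexyl ring, N4 is the central nitrogen and N1 the terminal one. C7-N6 and C8-N1 are the new bonds in the product.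

The forecaster reasoned that the azide would have to bend from linearity and the alkyne at both carbons before much bonding was repaid, and that this would cost energy. The forecaster judged that the substituents should have little electronic effect. To the forecaster the methylene on the lactam nitrogen would be only mildly electron-withdrawing. The trifluoromethyl-substituted aryl ring, the enol and the carbonyl group would be too remote to polarise the triple bond. The cyclohexyl group was thought to donate slightly. The step should therefore behave like an ordinary alkyl azide adding to an unactivated propargyl alkyne. The forecaster concluded that the barrier should be that of an ordinary case of this kind.

The forecaster expected the forming bonds to be long at the saddle point and only modestly unequal. The forecaster reasoned that C7-N6 should be the longer bond because N6 carries the substituent, even though it would form at the terminal carbon. The forecaster expected C8-N1 to be the shorter bond, made to the unencumbered N1.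

OrbMol v2 (a neural network potential) gave energies and geometries. The potential aims to copy ωB97M-V/def2-TZVPD. A small network taught on like steps at the potential's target DFT level corrected both geometries and energies.

Gas-phase electronic energy is meant, counted from the two partners' complex.

The step as a whole carries a -70.3 kcal/mol reaction energy, between the path's two minima. Now the height: the calculation returns a 23.6 kcal/mol barrier. The blind guess of 22.0 kcal/mol for the barrier turned out 1.6 kcal/mol too low. A single arrangement and conformer of the partners was followed, and a lower one may exist.

On to the geometry and the bonding at the transition state. GFN2-xTB yielded both the charges and the Wiberg bond orders. The triple bond of the substrate and the nitrogen chain of the azide show a bond order of 2.58 for C7-C8 in the transition structure, a bond order of 1.47 for N6-N4 and a bond order of 2.09 for N4-N1.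

For scale, the product has C7-N6 measuring 1.35 Å at the end of the path and C8-N1 at 1.35 Å at the end of the path.

For the new bond at C7, the computed structure has a bond order of 0.28 for C7-N6 at the saddle and C7-N6 at 2.11 Å at the saddle. The forecast of 2.20 Å for C7-N6 turned out 0.09 Å too long.

The new bond at C8 comes with a bond order of 0.26 for C8-N1 and C8-N1 at 2.17 Å at the transition state. The guess of 2.12 Å for C8-N1 lay 0.05 Å too short. The guess that C7-N6 would be the longer forming bond and C8-N1 the shorter did not hold.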